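`O=[C:6]([CH:8]=[N+:3]=[N-:4])[CH2:5]c1cccnc1`

Reading the drawn structures: C6 is a carbonyl carbon, bonded to its oxygen, to C8 and to C5. C8 bears one hydrogen and the diazo group: N3 is bonded to C8, N4 is the terminal nitrogen, and the formal charges are plus on N3 and minus on N4. C5 is a methylene carbon that links C6 to a pyridine ring, a six-membered ring with one nitrogen, attached through the ring carbon two bonds away from that nitrogen. The reaction as drawn: `O=[C:6]([CH:8]=[N+:3]=[N-:4])[CH2:5]c1cccnc1>>[N:4]#[N:3].O=[C:6]=[CH:8][CH2:5]c1cccnc1`.

The step drawn here, read from left to right, is a Wolff rearrangement.

The reactant `[N-:4]=[N+:3]=[CH:8][C:6](=O)[CH2:5]c1cccnc1` is a diazo ketone and stands alone on the left. On the right stand two molecules: molecular nitrogen, `[N:4]#[N:3]`, and a ketene. Two bonds break. C8-N3 breaks, which separates the two nitrogens N3 and N4 from the carbon skeleton. N3-N4, drawn as a double bond in the reactant, is a triple bond in the product, and the two formal charges are gone. C5-C6 breaks in the same step, and C5-C8 forms as the one new bond between heavy atoms. C6-C8 rises to a double bond. No hydrogen changes its carbon: C8 keeps its one, C5 its two. The pyridine ring has no bond on the list of changes.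

What is new in `O=[C:6]=[CH:8][CH2:5]c1cccnc1`: C6 now bears only the oxygen and C8, with a double bond to each, and C8 bears its hydrogen and C5, the methylene carbon that carries the pyridine ring.

In this class one molecule passes through the saddle point; level, geometries and harmonic frequencies: B3LYP-D3(BJ)/def2-SVP, gas phase; both barriers count from the reactant at its lowest located minimum. Zero-point energy is what a molecule's vibrations keep at absolute zero; a barrier takes in its change from starting point to saddle point. In electronic energy 43.4 kcal/mol, with zero-point energy 39.6 kcal/mol: this reaction's correction comes to -3.8 kcal/mol. 104 reactions of the class are counted: their median correction is -3.6 kcal/mol, and four of five run from -3.9 kcal/mol to -3.3 kcal/mol. Among these reactions a correction of -3.6 kcal/mol brought the electronic barrier to the one with zero-point energy, within a margin of 0.3 kcal/mol, in at least four cases in five. What the median correction gives here, 39.8 kcal/mol, misses the computed 39.6 kcal/mol by 0.2 kcal/mol: inside the margin. On the same geometries the more reliable ωB97M-V/def2-TZVP gives this step an electronic barrier of 33.8 kcal/mol.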